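`C[CH2:4][O:6]/[C:8](N)=[N:2]/N`

Four atoms, C4, O6, C8 and N2, make up the ring at the saddle point of this step: `C[CH2:4][O:6]/[C:8](N)=[N:2]/N>>C[CH2:4][N:2](N)[C:8](N)=[O:6]`. What has to be known before any energy can mean something? The connections come first. In the reactant, C4, the methylene end of the ethyl group, is bonded to O6, and O6 is bonded to C8. C8 also carries an amino group and a double bond to N2, and N2 carries an amino group of its own. In the product, C4 is bonded to N2 and O6 is bonded to C8 alone. The ethyl group passes from O6 to N2. C4-N2 forms and C4-O6 breaks. C8-O6 rises to a double bond, and C8-N2 drops to a single bond.

A barrier for this step is always a barrier at some level, so the level has to be named. The saddle point and the minima on both sides were optimised at B3LYP-D3(BJ)/def2-SVP in gas phase. Every other level here is a single point on those geometries. How high is the barrier at the level of the geometries themselves? What does each of the other levels give for the same saddle point? What separates the two ends of the path at each level? And how large is each difference from the geometries' own level, and in which direction? Only a calculation can speak to these questions.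

The level is B3LYP-D3(BJ)/def2-SVP in the gas phase and the energies are given in electronic energy, unless something else is named; a barrier is counted from the minimum at the reactant end of the path. The starting figure for this saddle point is a 48.8 kcal/mol barrier in electronic energy above the minimum at the reactant end of the path at B3LYP-D3(BJ)/def2-SVP in the gas phase. Take the first single point next. It brings a 49.6 kcal/mol barrier in electronic energy above the minimum at the reactant end of the path at B3LYP/def2-SVP//B3LYP-D3(BJ)/def2-SVP in the gas phase. A sceptic then asks what the second single point gives. Here the calculation finds a 57.2 kcal/mol barrier in electronic energy above the minimum at the reactant end of the path at M06-2X/def2-TZVP//B3LYP-D3(BJ)/def2-SVP in the gas phase. That leaves the third single point. The same saddle point then carries a 53.3 kcal/mol barrier in electronic energy above the minimum at the reactant end of the path at ωB97M-V/def2-TZVP//B3LYP-D3(BJ)/def2-SVP in the gas phase.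

What lies between the two ends of the path? The starting figure is a reaction energy of -22.7 kcal/mol in electronic energy between the minima at the two ends of the path at B3LYP-D3(BJ)/def2-SVP in the gas phase. The first single point brings a reaction energy of -21.8 kcal/mol in electronic energy between the minima at the two ends of the path at B3LYP/def2-SVP//B3LYP-D3(BJ)/def2-SVP in the gas phase. The second comes out at a reaction energy of -19.3 kcal/mol in electronic energy between the minima at the two ends of the path at M06-2X/def2-TZVP//B3LYP-D3(BJ)/def2-SVP in the gas phase. The third brings a reaction energy of -20.0 kcal/mol in electronic energy between the minima at the two ends of the path at ωB97M-V/def2-TZVP//B3LYP-D3(BJ)/def2-SVP in the gas phase.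

Now the size and direction of each difference in the barrier, taken in the same sequence. What does the first single point amount to? In electronic energy in the gas phase, the change from B3LYP-D3(BJ)/def2-SVP to B3LYP/def2-SVP//B3LYP-D3(BJ)/def2-SVP moves the barrier, counted from the minimum at the reactant end of the path, by 0.8 kcal/mol, which counts as about the same. What is the difference at the second? In electronic energy in the gas phase, the change from B3LYP-D3(BJ)/def2-SVP to M06-2X/def2-TZVP//B3LYP-D3(BJ)/def2-SVP raises the barrier, counted from the minimum at the reactant end of the path, by 8.4 kcal/mol. And at the third? In electronic energy in the gas phase, the change from B3LYP-D3(BJ)/def2-SVP to ωB97M-V/def2-TZVP//B3LYP-D3(BJ)/def2-SVP raises the barrier, counted from the minimum at the reactant end of the path, by 4.5 kcal/mol.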